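`C/[CH:1]=[CH:6]/[CH:3]=[CH:9]/Cl.N#C[CH:7]=[CH2:2]`

Notes to self on one cycloaddition, forecast against calculation. On seeing the structures, the forecaster thought of a four-carbon unit adding across a carbon-carbon double bond to close a ring. The forecaster reasoned that the cyano group would pull electron density out of the two-carbon component. It reasoned that the methyl group would donate weakly, and that the chlorine would take away inductively part of what its lone pairs give. A moderate barrier was therefore expected, and the forecaster thought that the chlorine and the substituents on both termini would add something to it.

For the two new bonds the forecaster expected unequal lengths at the saddle point. The forecaster argued that C9-C2 would be the shorter one because the methylene end should carry the bigger orbital coefficient and be the more open terminus. The forecaster judged that C1-C7 would be the longer one because it joins the methyl-bearing carbon to the cyano-bearing carbon. The forecaster pictured forming bonds still stretched and a four-carbon unit only partly rehybridised, and it concluded that the transition state would sit centrally between the two sides.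

Now the bookkeeping before any number. The whole reaction with labels is `C/[CH:1]=[CH:6]/[CH:3]=[CH:9]/Cl.N#C[CH:7]=[CH2:2]>>C[C@H:1]1[CH:6]=[CH:3][C@@H:9](Cl)[CH2:2][C@H:7]1C#N`. For names, partner A is `C/[CH:1]=[CH:6]/[CH:3]=[CH:9]/Cl`, which bears C1, C3, C6 and C9, and partner B is `[CH2:2]=[CH:7]C#N`, which bears C2 and C7. From the drawn structures, C1-C7 forms and C9-C2 forms. C6-C3 rises to a double bond. C1-C6 drops to a single bond, C3-C9 drops to a single bond and C7-C2 drops to a single bond. The reacting atoms make a ring of six atoms at the transition state, and the approach is endo. On the course of the path, the path has a single stage.

Geometry comes next, one bond at a time. The optimised saddle point has C1-C7 at 2.40 Å at the transition state. On that distance, the forecast of 2.40 Å for C1-C7 came out exactly right, which counts as a hit. The other contact appears as C9-C2 at 2.12 Å. The forecast of 2.15 Å for C9-C2 came out 0.03 Å too long, which counts as a hit. For reference, the finished ring has C1-C7 at 1.56 Å at the product end of the path and C9-C2 at 1.54 Å.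

How far along are the bonds? A definition to keep straight: by bond order is meant the Wiberg bond order in the IAO basis, by charge the IAO charge, at B3LYP-D3(BJ)/def2-SVP. In the calculation, C1-C7 has made 29% of its change in bond order at the transition state, and C9-C2 has made 42% of its change in bond order. Across the pair, the two forming bonds have made 35% of their change in bond order on average. Regarding the place of the saddle point along the path, the blind forecast that the transition state would be central does not hold: the transition state is early.

A side note on electron flow: partner A has given up 0.12 e of charge at the transition state, and partner B has taken up 0.12 e of charge at the transition state. On the frontier orbitals, the gap from the HOMO of partner A to the LUMO of partner B at B3LYP-D3(BJ)/def2-SVP, 4.4 eV, is smaller than the gap from the HOMO of partner B to the LUMO of partner A at B3LYP-D3(BJ)/def2-SVP, 7.0 eV.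

Energies go at the end of these notes. Convention to remember: what follows is enthalpy at ωB97M-V/def2-TZVP on geometries from B3LYP-D3(BJ)/def2-SVP in the gas phase wherever nothing else is named, with each barrier counted from the separated molecules. The ring closure comes with a reaction energy of -40.7 kcal/mol in enthalpy between the separate, relaxed molecules of the two sides at ωB97M-V/def2-TZVP//B3LYP-D3(BJ)/def2-SVP in the gas phase. A split of the climb is worth keeping too: the 19.9 kcal/mol of electronic energy to distort partner A, the 9.1 kcal/mol of electronic energy to distort partner B and the electronic interaction energy of -16.9 kcal/mol between them add up to the barrier of 12.1 kcal/mol in electronic energy above the separated molecules at B3LYP-D3(BJ)/def2-SVP in the gas phase. The functional matters for the height, and I want every value in one place: with the saddle point and the minima on both sides kept as optimised at B3LYP-D3(BJ)/def2-SVP, the barrier in enthalpy above the separated molecules in the gas phase comes to 13.0 kcal/mol at B3LYP-D3(BJ)/def2-SVP, 12.9 kcal/mol at B3LYP-D3(BJ)/6-31G(d), 16.2 kcal/mol at M06-2X/6-311+G(d,p), 11.3 kcal/mol at PBE0-D3(BJ)/def2-SVP and 19.3 kcal/mol at ωB97M-V/def2-TZVP. Against the final value of that series, the blind forecast of 23.0 kcal/mol for the barrier in enthalpy above the separated molecules at ωB97M-V/def2-TZVP//B3LYP-D3(BJ)/def2-SVP in the gas phase came out 3.7 kcal/mol too high.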